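We begin with what sits on the reacting atoms in `COC(=O)/[CH:2]=[CH:4]/C(=O)Nc1cccc(OCCCSC(=S)N2CCCCC2)c1.o1[cH:7][cH:3][cH:8][cH:5]1>>COC(=O)[C@H:2]1[C@H:4](C(=O)Nc2cccc(OCCCSC(=S)N3CCCCC3)c2)[C@@H:5]2O[C@H:7]1[CH:3]=[CH:8]2`. C2 and C4 are the two carbons of a trans double bond. C2 carries the methyl ester group. C4 carries the amide group, and the amide nitrogen bears the aryl ring with its long sulfur-containing chain. In the five-membered furan ring, C5 and C7 are the carbons bonded to oxygen, and C3 and C8 lie between them. Two bonds form, C2-C7 and C4-C5. In the drawn product, C2-C4, C7-C3 and C8-C5 are single bonds, C3-C8 is a double bond, and the oxygen bridges C5 and C7. As drawn, the step is a Diels-Alder reaction.

What would we say from the drawing? The forecaster had the drawings, the bonds that change, the method and what was asked, but no number. The forecaster reasoned that furan was a poor diene. It also reasoned that the oxygen bridge would burden the product. The two acceptor groups on the alkene should make it more reactive than an alkene with only one such group. The forecaster weighed these points to reach a figure for the barrier.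

The forecaster then asked whether the two new bonds should differ. It reasoned that the ester group was the stronger electron sink. It argued that the amide nitrogen donated its lone pair into its own carbonyl. It expected the furan to attack C4, the carbon beta to the ester. It expected negative charge to gather on C2. It expected C4-C5 to be the shorter bond and C2-C7 the longer one.

Now we turn to the transition state. The optimised structure has 2.09 Å for C2-C7 and 2.11 Å for C4-C5 in the transition structure. Beside those we set the product, with C2-C7 of length 1.56 Å at the end of the path and C4-C5 measuring 1.57 Å in the path's last minimum. On C2-C7, the blind guess of 2.33 Å for C2-C7 at the saddle point came out 0.24 Å too long. The guess of 2.10 Å for C4-C5 was 0.01 Å too short.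

What do the bond orders add? Bond orders (Wiberg) and charges were taken from GFN2-xTB. The two new bonds show a bond order of 0.37 for C2-C7 at the saddle point and a bond order of 0.37 for C4-C5. The old double bond of the substrate has a bond order of 1.40 for C2-C4. Around the furan ring we find a bond order of 1.29 for C7-C3, a bond order of 1.57 for C3-C8 and a bond order of 1.29 for C8-C5.

Which partner gives up electrons? The furan has given up electron density at the transition state, and the substrate has taken up electron density at the transition state.

How high is the climb?

The neural network potential OrbMol v2 yielded the energies and coordinates. The potential mimics ωB97M-V/def2-TZVPD. Geometries and energies both include a correction from a small network taught on related steps at the potential's target DFT level. Barriers are counted from the complex of both partners, as gas-phase electronic energy. The calculation shows an activation barrier of 22.6 kcal/mol. The blind guess of 21.0 kcal/mol for the barrier proved 1.6 kcal/mol too low. The start is one located arrangement of the partners, in one conformer, which need not be the lowest.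

And where does the step finish? It closes with a reaction energy of -7.0 kcal/mol, from the first minimum to the last.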